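The forecaster could see the structures, the bonds that change, the level and the medium; it could see no number of the calculation, whether an energy, a distance or a charge. The reaction as drawn is `CC(C)/[CH:6]=[S+:1]/[O-:5].C/[CH:7]=[CH:4]\c1ccco1>>CC(C)[C@H:6]1[S:1][O:5][C@@H:7](C)[C@H:4]1c1ccco1`. The step drawn here, read from left to right, is a 1,3-dipolar cycloaddition of a sulfine (a thiocarbonyl oxide) to an alkene. Partner A is `CC(C)/[CH:6]=[S+:1]/[O-:5]`, which bears S1, O5 and C6, and partner B is `C/[CH:7]=[CH:4]\c1ccco1`, which bears C4 and C7.

In partner A, C6 carries an isopropyl group and one hydrogen and is drawn with a double bond to S1. S1 bears the positive formal charge, and O5, bound to S1, bears the negative one. In partner B, C4 and C7 are joined by a double bond; C4 carries a furan ring and C7 carries a methyl group. The product is a five-membered ring of S1, O5, C7, C4 and C6 with no formal charge left. Two bonds form, C6-C4 and O5-C7. C6-S1 drops to a single bond, and C4-C7 drops to a single bond as well. The isopropyl group stays on C6, the furan ring on C4 and the methyl group on C7.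

The forecaster reasoned that no bond breaks outright in this step. It expected the barrier to come mainly from distorting the two planar pi systems and from paying for lost pi bonding before the new sigma bonds were developed. The size of the barrier was thought to be set by a dipole of this type meeting a mildly activated alkene. The furyl group should spread whatever charge or radical character builds at its alkene end, from which the forecaster mistakenly concluded that C4 should be the alkene carbon readiest to engage; that effect favours bonding first at the far carbon, C7. The forecaster judged C6 to be the softer and more polarizable end of partner A. It thought the orbital that pairs with the alkene would be concentrated there. The oxygen end was thought to be harder and more tightly held. Therefore the forecaster expected the forming C6-C4 bond to be fairly short at the transition state and the forming O5-C7 bond to be still long. Because both bonds would be only partly made and both pi systems only partly disrupted, the transition state should sit roughly midway along the path.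

In the calculation, the path has a single stage. The question at its saddle point is how close the reacting ends have come, and the C6-C4 contact is the place to start. The optimised structure has a C6-C4 distance of 2.33 Å at the transition state. The forecast of 2.18 Å for C6-C4 came out 0.15 Å too short, which counts as a hit. In the finished ring the same pair shows a C6-C4 distance of 1.55 Å at the product end of the path. The other new bond joins O5 to C7. The saddle point has an O5-C7 distance of 2.02 Å at the transition state. The forecast of 2.45 Å for O5-C7 came out 0.43 Å too long. Once the ring is closed, this pair shows an O5-C7 distance of 1.42 Å at the product end of the path.

Bond orders are the next measure. Bond orders are Wiberg bond orders in the IAO basis and charges are IAO charges, at B3LYP-D3(BJ)/def2-SVP. For the two new bonds the saddle point carries a bond order of 0.34 for C6-C4 at the transition state and a bond order of 0.39 for O5-C7. The bonds already present in the partners carry a bond order of 1.32 for C6-S1, a bond order of 1.39 for C4-C7 and a bond order of 1.10 for S1-O5. Set against the whole path, C6-C4 stands at 34% of its change in bond order, and O5-C7 stands at 40% of its change in bond order. The two forming bonds have made 37% of their change in bond order on average, with a synchronicity of 0.92 at the transition state. On the position of the saddle point along the path, the blind forecast that the transition state would be central does not hold: the transition state is early.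

Charge is the next question, atom by atom. Partner A shows a charge of -0.36 e on C6 at the reactant end of the path and a charge of -0.26 e on C6 at the transition state. Its oxygen end shows a charge of -0.79 e on O5 at the reactant end of the path and a charge of -0.69 e on O5 at the transition state. Partner B shows a charge of -0.19 e on C4 at the reactant end of the path and a charge of -0.21 e on C4 at the transition state. Its methyl-bearing carbon shows a charge of -0.11 e on C7 at the reactant end of the path and a charge of -0.01 e on C7 at the transition state. Between the two molecules, partner A has taken up 0.07 e of charge at the transition state, and partner B has given up 0.07 e of charge at the transition state.

Energy is the remaining question. Energies are given in electronic energy at ωB97M-V/def2-TZVP//B3LYP-D3(BJ)/def2-SVP in the gas phase, unless something else is named, and a barrier is counted from the separated molecules. Between reactants and product the calculation sets a -36.3 kcal/mol reaction energy in electronic energy between the separate, relaxed molecules of the two sides at ωB97M-V/def2-TZVP//B3LYP-D3(BJ)/def2-SVP in the gas phase. The energy of the saddle point divides into the distortion of each partner and the interaction between them. The electronic distortion energy of partner A at B3LYP-D3(BJ)/def2-SVP in the gas phase, 14.4 kcal/mol, is larger than that of partner B, 9.8 kcal/mol. The 14.4 kcal/mol of electronic energy to distort partner A, the 9.8 kcal/mol of electronic energy to distort partner B and the electronic interaction energy of -17.3 kcal/mol between them add up to the barrier of 6.9 kcal/mol in electronic energy above the separated molecules at B3LYP-D3(BJ)/def2-SVP in the gas phase. For the same saddle point the computed climb is a barrier of 18.2 kcal/mol in electronic energy above the separated molecules at ωB97M-V/def2-TZVP//B3LYP-D3(BJ)/def2-SVP in the gas phase. The blind forecast of 16.0 kcal/mol for the barrier in electronic energy above the separated molecules at ωB97M-V/def2-TZVP//B3LYP-D3(BJ)/def2-SVP in the gas phase came out 2.2 kcal/mol too low.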